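Which bonds have to be broken and made in `CC[n:9]1[n:2][c:4](C(OC)OC)[o:6][c:1]1=O>>CC[N-:9][N+:2]#[C:4]C(OC)OC.O=[C:1]=[O:6]`, and what barrier does this step have?

The step drawn here, read from left to right, is a loss of carbon dioxide from a 1,3,4-oxadiazol-2(3H)-one to a nitrile imine.

The bonds to break are C4-O6 and N9-C1, and the drawing shows no new bond between atoms that start apart. The reactant `CC[n:9]1[n:2][c:4](C(OC)OC)[o:6][c:1]1=O` is a five-membered ring that runs N9, N2, C4, O6, C1 and back to N9. N9 bears an ethyl group. C4 bears a dimethoxymethyl group, a carbon with two methoxy groups and one hydrogen, and it is double-bonded to N2 when the ring is drawn with localised bonds. C1 bears an exocyclic carbonyl oxygen and is singly bonded to O6. C1-O6 rises to a double bond, and C1 with its two oxygens makes up the carbon dioxide `O=C=O`. The other product, `CC[N-:9][N+:2]#[C:4]C(OC)OC`, is an open chain of N9, N2 and C4, in which C4-N2 is drawn as a triple bond. In this chain N9 carries a formal negative charge and N2 a formal positive charge.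

The zero of every barrier is the reactant at its lowest located minimum; all barriers rest on electronic energies from B3LYP-D3(BJ)/def2-SVP; every structure stays as optimised in the gas phase; a solvent model changes the energy alone. For this step the calculation gives a barrier of 55.9 kcal/mol in the gas phase and of 54.7 kcal/mol in a conductor-like polarizable continuum model of toluene: the change of medium shifts the barrier by -1.2 kcal/mol. Among the steps counted for the class, 111 in all, the barrier shifts by a median of -2.1 kcal/mol, in eight of ten steps by -2.8 kcal/mol to -1.4 kcal/mol; this step, itself counted, lies above that span. Where a further step of this class comes in, take 2.1 kcal/mol off its barrier in the gas phase to estimate the one in the conductor-like model of toluene, in most cases within 0.7 kcal/mol, the span's greatest distance from the median; no error of a continuum model is in that margin, only the spread of the shift. With this step's own numbers the rule reads 55.9 kcal/mol less 2.1 kcal/mol, or 53.8 kcal/mol; the barrier computed in the conductor-like model of toluene is 54.7 kcal/mol; the two lie 0.9 kcal/mol apart, outside the margin; the barrier in the gas phase, left as it is, lies 1.2 kcal/mol from the value computed in the conductor-like model of toluene.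

How often such an estimate holds was counted on some computed cases of the class; for further cases it may hold less often.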